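`C/[C:9](C1CC1)=[S+:2]\[O-:3].COC(=O)[CH:4]=[CH2:7]`

Two new bonds have to be made here, C9-C4 and O3-C7; C9-S2 drops to a single bond, and C4-C7 drops to a single bond. The step as drawn is `C/[C:9](C1CC1)=[S+:2]\[O-:3].COC(=O)[CH:4]=[CH2:7]>>COC(=O)[C@H:4]1[C@:9](C)(C2CC2)[S:2][O:3][CH2:7]1`. The step drawn here, read from left to right, is a 1,3-dipolar cycloaddition of a sulfine (a thiocarbonyl oxide) to an alkene.

On the left stands the sulfine. Its carbon C9 carries a methyl group and a cyclopropyl ring and is doubly bonded to S2, and S2 carries O3. As drawn, S2 bears a formal positive charge and O3 a formal negative one. Its partner is an alkene: C4 carries a methyl ester group and one hydrogen, and C7 is a methylene end. On the right, the atoms C4, C9, S2, O3 and C7 make up a ring of five atoms, with C9 joined to C4 and O3 joined to C7, and the formal charges are gone. S2-O3 is drawn as a single bond on both sides. C4 and C9 are both stereocentres in the drawn product, and C9 there holds the methyl group, the cyclopropyl ring, S2 and C4.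

What shape has the path? The path has a single stage. The transition state in the calculation is exo, with the ester carbonyl group s-trans to the C4-C7 double bond, and its reacting atoms form a ring of five atoms. For all that comes, energies are given in electronic energy at B3LYP-D3(BJ)/def2-SVP in the gas phase, unless something else is named, and a barrier is counted from the complex of the two partners. Likewise, charges are IAO charges and bond orders are Wiberg bond orders in the IAO basis.

Along C9-C4 and O3-C7, 26% into the stretch of the path in which the bonds change, the electronic energy at B3LYP-D3(BJ)/def2-SVP in the gas phase stands at 13.4 kcal/mol above the complex of the two partners; C9-C4 is 2.62 Å long (bond order 0.11), O3-C7 is 2.23 Å long (0.20). Where does the transition state lie? The transition state lies at 47% of the stretch of the path in which the bonds change. How high is that saddle point? The calculation gives a 17.4 kcal/mol barrier in electronic energy above the complex of the two partners at B3LYP-D3(BJ)/def2-SVP in the gas phase. Beside it stands a 25.8 kcal/mol barrier in electronic energy above the complex of the two partners at ωB97M-V/def2-TZVP//B3LYP-D3(BJ)/def2-SVP in the gas phase. How far have the bond changes come there? Judged by how far the bond changes have come, the transition state is early. And do C9-C4 and O3-C7 change together or one after the other? C9-C4 reaches half of its change at 61% of the stretch of the path in which the bonds change, and O3-C7 reaches half of its change at 50% of that stretch.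

The next place to read C9-C4 and O3-C7 comes now. 73% into the stretch of the path in which the bonds change, the electronic energy at B3LYP-D3(BJ)/def2-SVP in the gas phase stands at 5.1 kcal/mol above the complex of the two partners; C9-C4 is 2.13 Å long (bond order 0.62), O3-C7 is 1.64 Å long (0.80). The point at 73% of that stretch is not the path's end: its energy stands 32.3 kcal/mol above the minimum at the product end of the path. The step comes to a reaction energy of -27.2 kcal/mol in electronic energy between the minima at the two ends of the path at B3LYP-D3(BJ)/def2-SVP in the gas phase. A basis as small as def2-SVP describes oxidised sulfur poorly. On the same geometries the more reliable ωB97M-V/def2-TZVP gives this step a reaction energy of -23.5 kcal/mol.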